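To the forecaster, the step looked like a four-centre fragmentation in which a saturated alkyl carbon would shift from carbon to oxygen while an elimination accompanies it. The forecaster reasoned that the migrating carbon should stand about equally distant from its old and its new partner, properly bonded to neither. It reasoned that the small ring would force the breaking and forming bonds to lie almost parallel, and that the orbital overlap should therefore be poor. The forecaster thought that the amino group's lone pair could stabilise a developing electron deficiency at the carbon that gives up oxygen, and that the aminooxy group should be a fair leaving fragment. The forecaster judged that the cumulated double bonds of the product would bring little stabilisation. The forecaster argued that the balance of bonds made and bonds given up should leave the products without a strong advantage, so the transition state was expected near the middle of the transformation. From this the forecaster concluded that the barrier should be high, that the carbon-carbon bond to the migrating carbon would be stretched, and that the new carbon-oxygen contact would be somewhat tighter than that.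

The structures themselves say the following. The reactant is `C=[C:9]([CH:2](N)[O:5]N)[CH2:6]C`. Here C9 carries a terminal methylene group, the ethyl group through C6, and C2; C2 in turn bears an amino group and O5, which is bonded to a further amino nitrogen. The products are `C=[C:9]=[CH:2]N` and `C[CH2:6][O:5]N`. Between reactant and products C6-O5 forms, C6-C9 breaks and C2-O5 breaks, while C2-C9 rises to a double bond. The reacting atoms C9, C6, O5 and C2 make up a ring of four atoms at the saddle point.

For the geometry of that ring the calculation gives 2.11 Å for C6-O5 and 2.37 Å for C6-C9 and 2.04 Å for C2-O5 at the transition state. A word on the electronic measures: the bond orders are of Wiberg's kind, in the IAO basis and the charges are IAO charges, at B3LYP-D3(BJ)/def2-SVP on the data set's geometries. Around the ring the calculation gives C6-O5 with a bond order of 0.40 at the transition state, C6-C9 with a bond order of 0.38 and C2-O5 with a bond order of 0.30. The fourth side of the ring is C2-C9 with a bond order of 1.39. On how far each bond has changed: C6-O5 has made 41% of its change in bond order, and C6-C9 has made 62% of its change in bond order. For the bond to the departing oxygen, C2-O5 has made 66% of its change in bond order. Over the ring, on average the three forming and breaking bonds stand at 56% of their change in bond order. The charges at the two ends of the new bond come out as -0.15 e on C6 and -0.42 e on O5.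

The question of height comes next, and its convention is this: the level is B3LYP-D3/TZVP in the gas phase and the energies are given in electronic energy, unless something else is named; a barrier is counted from the reactant as the data set optimised it on its own. The RGD1 data set gives the energies, at B3LYP-D3/TZVP; ours, on the set's geometries, are the bond orders and charges, at B3LYP-D3(BJ)/def2-SVP; the set assigned the saddle point to this reaction with a trained classifier, and it reports no path followed from it at a DFT level. The calculation gives a 99.2 kcal/mol barrier in electronic energy at B3LYP-D3/TZVP in the gas phase (above the reactant as the data set optimised it on its own). For the balance between the two sides it gives a reaction energy in electronic energy at B3LYP-D3/TZVP in the gas phase (between the molecules of the two sides, each as the data set optimised it on its own) that comes to 36.5 kcal/mol. For the back reaction it gives a reverse barrier of 62.7 kcal/mol in electronic energy at B3LYP-D3/TZVP in the gas phase (above the separate products, each as the data set optimised it on its own).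

On the barrier: the blind forecast of 58.0 kcal/mol for the barrier in electronic energy at B3LYP-D3/TZVP in the gas phase (above the reactant as the data set optimised it on its own) came out 41.2 kcal/mol too low. On the place of the transition state: the blind forecast that the transition state would be central holds: the transition state is central. On the forming bond: the blind forecast of 2.05 Å for C6-O5 at the transition state came out 0.06 Å too short, which counts as a hit. On the breaking carbon-carbon bond: the forecast of 2.20 Å for C6-C9 came out 0.17 Å too short.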